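`CC(C)C[C@H:3]([CH:9]=[CH2:4])[O:5][C:6](C)=[CH2:1]`

Find the bond to be made, C1-C4, and the bond to be broken, O5-C3, in this reaction: `CC(C)C[C@H:3]([CH:9]=[CH2:4])[O:5][C:6](C)=[CH2:1]>>CC(C)C/[CH:3]=[CH:9]/[CH2:4][CH2:1][C:6](C)=[O:5]`. As drawn, from left to right, this step is a Claisen-type [3,3]-sigmatropic rearrangement of an allyl vinyl or allyl aryl ether, sulfide or amine.

What is the starting molecule? It is an open-chain ether with O5 as its link. On one side O5 is joined to C6, which carries a methyl group and is doubly bonded to the methylene end C1. On the other side O5 is joined to C3, a stereocentre that carries one hydrogen, an isobutyl group and the vinyl group made of C9 and its methylene end C4. Read along the chain and you meet C1, C6, O5, C3, C9 and C4, in that order, with a carbon-carbon double bond at each end. Which atoms have to meet? The two methylene ends, C1 and C4. At the saddle point these six reacting atoms form a ring, boat in shape.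

Where do the double bonds go? C1-C6 drops to a single bond. C9-C4 drops to a single bond. C6-O5 rises to a double bond. C3-C9 rises to a double bond.

And what do you get? The product is a ketone that also holds a carbon-carbon double bond. O5 is now the carbonyl oxygen on C6, which keeps its methyl group. C1 and C4 are now two linked methylene groups between C6 and C9. The stereocentre at C3 of the reactant is gone: C3 now bears one hydrogen and the isobutyl group, and its double bond to C9 is drawn trans.

Geometries from B3LYP-D3(BJ)/def2-SVP; on them electronic energies in the gas phase, barriers from the reactant at its lowest located minimum. The barrier of this step: 27.9 kcal/mol at B3LYP-D3(BJ)/def2-SVP; 26.6 kcal/mol at B3LYP-D3(BJ)/def2-TZVP; the move, -1.3 kcal/mol. Among the 2,091 steps of its class computed alike the median move is -1.3 kcal/mol; between -2.2 kcal/mol and -0.1 kcal/mol lie eight of ten: this step lies inside that span. A next step of this class computed alike: its barrier at B3LYP-D3(BJ)/def2-SVP plus the class's median, give or take 1.2 kcal/mol, is what to expect at B3LYP-D3(BJ)/def2-TZVP: it held in eight of ten or more of these steps. On this step itself 27.9 kcal/mol with the median added gives 26.6 kcal/mol, 0.0 kcal/mol from the 26.6 kcal/mol at B3LYP-D3(BJ)/def2-TZVP: within that allowance.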